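The bonds to be made and broken are labelled in `C[C@@H](N)[N@@H+:5]([O-:6])[C:2](C)(C)C>>CC(N)[NH:5][O:6][C:2](C)(C)C`: C2-O6 forms and C2-N5 breaks. What changes in this step is this: a carbon-oxygen bond forms and a carbon-nitrogen bond breaks; the class of this step holds steps that start from one molecule, taken from a public data set and computed anew, that share one pattern of such changes with it. Membership goes by the changing bonds and by which of them share an atom, not by what else the molecule bears; the largest member has 10 non-hydrogen atoms. The reactant is a single open-chain amine oxide with formal charges on two neighbouring atoms: N5 is positive, O6 is negative, and a single bond joins them. N5 carries four substituents: O6, one hydrogen, C2 and the carbon of an aminoethyl group. That carbon bears a methyl group, an amino group and one hydrogen, and both it and N5 are drawn with a defined configuration in the reactant. C2 is the central carbon of a tert-butyl group, bonded to three methyl groups and to N5. O6 has N5 as its only bonded neighbour in the reactant, so the carbon that changes partner passes between two directly bonded atoms. The product is a neutral alkoxyamine with the new C2-O6 bond: O6 now links N5 to the tert-butyl group, N5 bears the aminoethyl carbon, O6 and one hydrogen, and the formal charges are gone. Gas phase, electronic energies, barriers from the minimum at the reactant end of the path; the geometries come from B3LYP-D3(BJ)/def2-SVP. Between B3LYP/def2-SVP and B3LYP-D3(BJ)/def2-SVP this step's barrier moves by +2.0 kcal/mol: from 54.4 kcal/mol to 56.4 kcal/mol. That move has a median of +0.8 kcal/mol in its class (145 steps computed alike) and runs from +0.2 kcal/mol to +1.2 kcal/mol in eight of ten: this step lies over the upper end of that span. Take the barrier at B3LYP/def2-SVP of a next step computed alike and add the median of its class; the barrier at B3LYP-D3(BJ)/def2-SVP should lie within 0.6 kcal/mol of that: in the class itself that held for eight of ten or more of the steps. 2.0 kcal/mol is this step's miss with nothing added, 1.2 kcal/mol its miss with the median added (54.4 kcal/mol gives 55.2 kcal/mol, against 56.4 kcal/mol at B3LYP-D3(BJ)/def2-SVP); the second is outside the allowance. The 145 steps counted include this step.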